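The bonds to be made and broken can be read from the reaction `[BH3-:6][NH3+:7].COC(=O)CC[C:9](C)=[O:5]>>[BH2:6][NH2:7].COC(=O)CC[C@H:9](C)[OH:5]`: H7-O5 and H6-C9 form, while H7-N7 and B6-H6 break. As drawn, from left to right, this step is a transfer of two hydrogens from an amine borane to a carbonyl group. H7 leaves N7 and goes to O5, and H6 leaves B6 and goes to C9. C9-O5 drops to a single bond. The drawing of the reactant carries formal charges on B6 and N7, and the drawing of the product carries none. B6 and N7 remain bonded to each other on both sides of the arrow. The ester group holds no labelled atom and stays as drawn.

This step has one saddle point, and its height can be quoted as several numbers. What height belongs to it? What happens to that height on passing from one kind of energy to the next? From which zero does the count start?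

What follows is electronic energy at ωB97M-V/def2-TZVP on geometries from B3LYP-D3(BJ)/def2-SVP in the gas phase wherever nothing else is named, with each barrier counted from the separated molecules. The calculation gives the saddle point a barrier in electronic energy above the separated molecules at ωB97M-V/def2-TZVP//B3LYP-D3(BJ)/def2-SVP in the gas phase that comes to 4.6 kcal/mol. Next comes a barrier in electronic energy with zero-point energy above the separated molecules at ωB97M-V/def2-TZVP//B3LYP-D3(BJ)/def2-SVP in the gas phase that comes to 5.0 kcal/mol. Then comes a barrier in enthalpy above the separated molecules at ωB97M-V/def2-TZVP//B3LYP-D3(BJ)/def2-SVP in the gas phase that comes to 3.5 kcal/mol. The question moves on to free energy, where the saddle point has a barrier in free energy (harmonic, 1 atm) above the separated molecules at ωB97M-V/def2-TZVP//B3LYP-D3(BJ)/def2-SVP in the gas phase that comes to 18.3 kcal/mol. The treatment of low modes is another choice, and it brings a barrier in free energy (low modes after Grimme, 1 atm) above the separated molecules at ωB97M-V/def2-TZVP//B3LYP-D3(BJ)/def2-SVP in the gas phase that comes to 17.9 kcal/mol. The standard state is one more choice. The standard state of a free energy for dissolved species is the fixed reference concentration at which each species is taken to be present. With that reference in place, the harmonic treatment brings a barrier in free energy (harmonic, 1 M) above the separated molecules at ωB97M-V/def2-TZVP//B3LYP-D3(BJ)/def2-SVP in the gas phase that comes to 16.4 kcal/mol. The other treatment of low modes brings a barrier in free energy (low modes after Grimme, 1 M) above the separated molecules at ωB97M-V/def2-TZVP//B3LYP-D3(BJ)/def2-SVP in the gas phase that comes to 16.0 kcal/mol.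

Where does the climb begin? A second zero gives a barrier in electronic energy above the complex of the two partners at ωB97M-V/def2-TZVP//B3LYP-D3(BJ)/def2-SVP in the gas phase that comes to 18.7 kcal/mol. On the same zero, the calculation has a barrier in free energy (harmonic, 1 atm) above the complex of the two partners at ωB97M-V/def2-TZVP//B3LYP-D3(BJ)/def2-SVP in the gas phase that comes to 18.6 kcal/mol. How far apart do the two zeros lie? Counted from the complex of the two partners the barrier in electronic energy at B3LYP-D3(BJ)/def2-SVP in the gas phase is 18.0 kcal/mol higher than counted from the separated molecules. The depth of the complex is no sharp number here: in a double-zeta basis close partners borrow each other's basis functions, and that lowers both the complex and the transition state by a few kcal/mol against the separated molecules. There remains the question of where the step leads. The step has a reaction energy of -10.0 kcal/mol in electronic energy between the minima at the two ends of the path at B3LYP-D3(BJ)/def2-SVP in the gas phase. The path has a reaction energy of -11.3 kcal/mol in electronic energy between the minima at the two ends of the path at ωB97M-V/def2-TZVP//B3LYP-D3(BJ)/def2-SVP in the gas phase.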